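`C[C@H:3]1[CH:2]=[C:9](c2ccc(Br)cc2)[CH2:1][C:8](=O)[O:4]1`

C3 carries a methyl group and one hydrogen, and it is the one stereocentre in the molecule as drawn. C9 carries a para-bromophenyl group, and its partner in the ring double bond, C2, carries one hydrogen. C1 is a methylene carbon standing between C9 and the carbonyl carbon C8. C8 holds the carbonyl oxygen and the ring oxygen O4, and O4 links on to C3.

The reactant, `C[C@H]1C=C(c2ccc(Br)cc2)CC(=O)O1`, is a six-membered cyclic ester with one double bond in the ring. With labels it is `C[C@H:3]1[CH:2]=[C:9](c2ccc(Br)cc2)[CH2:1][C:8](=O)[O:4]1`, and reading round the ring gives C3, C2, C9, C1, C8, O4.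

The whole change, atom for atom: `C[C@H:3]1[CH:2]=[C:9](c2ccc(Br)cc2)[CH2:1][C:8](=O)[O:4]1>>C/[CH:3]=[CH:2]\[C:9](c1ccc(Br)cc1)=[CH2:1].O=[C:8]=[O:4]`. One molecule goes in and two come out, in one step. C1-C8 breaks and C3-O4 breaks, so the ring opens at two places and a fragment of three atoms leaves. In the same step C1-C9 rises to a double bond, C2-C3 rises to a double bond and O4-C8 rises to a double bond, while C9-C2 drops to a single bond. Nothing new is joined: every bond that survives links atoms that were already bonded in the ring.

The small product is carbon dioxide, `O=[C:8]=[O:4]`, made of C8, O4 and the former carbonyl oxygen. The large one is the diene `C=C(/C=C\C)c1ccc(Br)cc1`, labelled `C/[CH:3]=[CH:2]\[C:9](c1ccc(Br)cc1)=[CH2:1]`, whose chain runs C1, C9, C2, C3. The para-bromophenyl group stays on C9, now an inner carbon of the diene, right next to the methylene end C1. The methyl group stays on C3, at the other end of the diene, and C3 is no longer a stereocentre. As drawn, the methyl group and C9 stand cis across the double bond between C2 and C3. C1 keeps its two hydrogens, C2 and C3 keep one each, and no hydrogen moves.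

For this reaction's class there is a card, counted over 55 reactions that we computed ourselves; as drawn, each is a retro-hetero-Diels-Alder loss of carbon dioxide from a 3,6-dihydro-2-pyranone to a diene, and each has a path that joins its two ends; all of them are computed here along the path that forms the new stereogenic double bond in the (Z) form, and start from a 3,6-dihydro-2-pyranone with groups at position 6 and on the double bond. The level is ωB97M-V/def2-TZVP//B3LYP-D3(BJ)/def2-SVP in the gas phase, the energies are electronic, and a barrier counts from the minimum at the reactant end of the path. From 42.1 kcal/mol to 50.2 kcal/mol run the middle eight tenths of the card's barriers; the median of all is 46.4 kcal/mol. As an estimate for a member left out, the median of the others has a mean absolute error of 2.9 kcal/mol; for 31% of the members it lies within two kcal/mol. Made without this reaction, the estimate is 46.4 kcal/mol. Computed for this reaction itself, the barrier is 48.8 kcal/mol. Against the card's middle eight tenths this barrier lies inside the span. The estimate is 2.4 kcal/mol too low; this miss is about as large as the card's mean error, 2.9 kcal/mol. At the saddle point, for C1-C8 the card's middle eight tenths run from 1.72 Å to 1.79 Å, the card's estimate is 1.76 Å, the calculated length 1.75 Å; for C3-O4 the card's middle eight tenths run from 2.19 Å to 2.29 Å, the card's estimate is 2.25 Å, the calculated length 2.27 Å. By how far its bonds have changed, this is a central transition state.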